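`[Cu:4]<-1(<-[C:5]2N(C)C(=C(N2C)C)C)(<-[CH:2]([C@H]2[C@H](Sc3ccccc3)N=C(c3ccc(cc3)-c3ccccc3)O2)=[CH2:1]1)[B:3]1OC(C)(C(O1)(C)C)C`

The organic partner is a terminal alkene, C1-C2, held side-on on Cu4 through both of its carbons.

`[Cu:4]<-1(<-[C:5]2N(C)C(=C(N2C)C)C)(<-[CH:2]([C@H]2[C@H](Sc3ccccc3)N=C(c3ccc(cc3)-c3ccccc3)O2)=[CH2:1]1)[B:3]1OC(C)(C(O1)(C)C)C>>[Cu:4]([C@H:2]([C@@H]1OC(c2ccc(cc2)-c2ccccc2)=N[C@H]1Sc1ccccc1)[CH2:1][B:3]1OC(C)(C(O1)(C)C)C)<-[C:5]1N(C)C(=C(C)N1C)C`

C2 carries a five-membered ring containing one oxygen and one nitrogen. The ring carbon attached to C2 is bonded to that oxygen, and its neighbour carries the nitrogen and a phenylthio group. The carbon between nitrogen and oxygen bears a biphenyl group. At the start Cu4 holds a tetramethyl imidazolylidene carbene, attached through C5. B3 also sits on Cu4, inside a five-membered ring that contains two oxygens and a carbon pair carrying four methyl groups. The step is an insertion of an alkene into a copper-boron bond that leaves copper on the inner carbon. In the drawing C1-B3 forms while Cu4-B3 and Cu4-C1 break. Cu4 ends on C2 and C5, and the boron ring ends on the terminal carbon.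

A neural network potential named OrbMol v2 yielded energies and coordinates. Which spin state applies along the path? All three points were computed with paired spins, as a singlet. OrbMol v2 aims to copy ωB97M-V/def2-TZVPD; a small network taught at this level on like steps corrected geometries and energies alike. The drawing fixes one placement of the alkene between metal and boron: was the opposite placement followed too? The direction of addition was set by the drawing and not found by the calculation, and the direction with Cu4 on C1 is not told here.

Does Cu4 let go of B3 before the saddle point, and how far has it moved from C1 there? Cu4-B3 passes from 2.03 Å before the step to 2.07 Å in the transition structure. Cu4-C1 runs from 2.02 Å through 1.98 Å in the transition state to 3.03 Å. How far has the alkene carbon pair stretched along the path? C2-C1 measures 1.48 Å at the saddle, against 1.39 Å before the step and 1.55 Å after the step. Does the metal keep its hold on C2 and on the carbene carbon throughout? Cu4-C2 stands at 2.02 Å at the saddle point, against 2.07 Å before the step and 1.96 Å after the step; before the step Cu4-C5 is 1.97 Å, at the saddle point 1.91 Å, after the step 1.93 Å. What length does the new bond reach? After the step C1-B3 measures 1.56 Å; no length is given for C1-B3 at the saddle point, where the method is less sure.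

Barriers count from the starting form, in gas-phase electronic energy. The step requires a climb of 9.3 kcal/mol to the saddle point. A single starting conformer underlies the barrier. Counted from the start, the final form is 26.4 kcal/mol lower. The boryl alkyl copper complex then faces a barrier of 35.7 kcal/mol for the way back. The electronic energies hold no zero-point energy.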